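Both paths start from the same two molecules, `[CH:1]#[C:2]COC` and `C[S:4][OH:5]`, and both add the sulfur and the hydrogen of the sulfur-bound hydroxyl unit across the carbon-carbon triple bond. In labelled form, the triple-bonded pair is C1 and C2, and the incoming atoms are S4 and H5. C1 carries one hydrogen and C2 carries the methoxymethyl group. In each path two bonds form and one breaks: O5-H5 breaks, one of the two carbons takes S4, and its neighbour takes H5. O5 stays bound to S4, with S4-O5 going from a single to a double bond, and C1-C2 ends as a double bond in both drawn products. The paths therefore make different bonds from the same atoms, and the fork lies in which carbon receives sulfur.

One path is drawn as `COC[C:2]#[CH:1].C[S:4][OH:5]>>COC[C:2](=[CH2:1])[S@@:4](C)=[O:5]`. Here C2-S4 and C1-H5 form. The product, `[CH2:1]=[C:2](COC)[S@@:4](C)=[O:5]`, has a terminal methylene at C1, and sulfur and the methoxymethyl group share C2. The rival path is drawn as `COC[C:2]#[CH:1].C[S:4][OH:5]>>COC/[CH:2]=[CH:1]/[S@@:4](C)=[O:5]`. Here C1-S4 and C2-H5 form. The product, `COC/[CH:2]=[CH:1]/[S@@:4](C)=[O:5]`, has sulfur on C1 and the new hydrogen on C2.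

Three questions are open. What do the three changing bonds look like at each transition state? How high is each barrier? Does either carbon stand apart as the site for sulfur?

With sulfur heading for C2, the optimised saddle point has lengths of 1.44 Å for C1-H5 and 2.37 Å for C2-S4 and 1.17 Å for O5-H5 at the transition state of the sulfur at more substituted carbon path. To gauge the progress of these bonds, note that the bond orders are of Wiberg's kind, in the IAO basis, at B3LYP-D3(BJ)/def2-SVP. For this saddle point, on average the three forming and breaking bonds stand at 41% of their change in bond order at the transition state of the sulfur at more substituted carbon path.

With sulfur heading for C1, the optimised structure has lengths of 1.50 Å for C2-H5 and 2.32 Å for C1-S4 and 1.13 Å for O5-H5 at the transition state of the sulfur at less substituted carbon path. On the same measure, on average the three forming and breaking bonds stand at 39% of their change in bond order.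

The energies come next, and energies are given in electronic energy at ωB97M-V/def2-TZVP//B3LYP-D3(BJ)/def2-SVP in the gas phase and a barrier is counted from the separated molecules, unless something else is named. For the two saddle points, the barrier in electronic energy above the separated molecules at ωB97M-V/def2-TZVP//B3LYP-D3(BJ)/def2-SVP in the gas phase on the sulfur at less substituted carbon path, 12.9 kcal/mol, and that on the sulfur at more substituted carbon path, 12.0 kcal/mol, are about the same. Expressed as a gap, the barrier in electronic energy above the separated molecules at ωB97M-V/def2-TZVP//B3LYP-D3(BJ)/def2-SVP in the gas phase of the sulfur at more substituted carbon path and that of the sulfur at less substituted carbon path lie 0.9 kcal/mol apart, which counts as about the same. On the choice of carbon, the sulfur at more substituted carbon path and the sulfur at less substituted carbon path lie too close to name a winner. The two products also invite comparison: the reaction energy in electronic energy between the separate, relaxed molecules of the two sides at ωB97M-V/def2-TZVP//B3LYP-D3(BJ)/def2-SVP in the gas phase on the sulfur at less substituted carbon path, -33.1 kcal/mol, and that on the sulfur at more substituted carbon path, -33.1 kcal/mol, are about the same.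

The structures of the two transition states can still be set side by side. Where does the breaking bond stand in each? In the calculation, O5-H5 at the transition state of the sulfur at less substituted carbon path, 1.13 Å, is shorter than that bond at the transition state of the sulfur at more substituted carbon path, 1.17 Å. How evenly do the changing bonds move? The computed values give this answer: the synchronicity at the transition state of the sulfur at more substituted carbon path, 0.95, is larger than that at the transition state of the sulfur at less substituted carbon path, 0.87.

Within each path, the hydrogen in transit can be followed on its way from oxygen to carbon. For the path to C2, O5-H5 and C1-H5 are about equally far along at the transition state of the sulfur at more substituted carbon path. For the path to C1, O5-H5 and C2-H5 are about equally far along at the transition state of the sulfur at less substituted carbon path. How do the two new bonds to carbon compare on the path to C1? Here, at the transition state of the sulfur at less substituted carbon path, C2-H5 is less advanced than C1-S4.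

Where does each saddle point lie along its own path? The calculation places them as follows: the transition state of the sulfur at more substituted carbon path is central, whereas the transition state of the sulfur at less substituted carbon path is early.

A final pair of barriers comes from the level used for the geometries: the barrier in electronic energy above the separated molecules at B3LYP-D3(BJ)/def2-SVP in the gas phase on the sulfur at more substituted carbon path, 6.1 kcal/mol, is lower than that on the sulfur at less substituted carbon path, 7.3 kcal/mol.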